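I start with what is drawn. One partner is `C/[N+:4]([CH2-:3])=[CH:8]/C#N`. N4 carries a positive formal charge and a methyl group. On one side of N4 sits C3, a methylene carbon with a negative formal charge. On the other side sits C8, drawn with a double bond to N4, bearing one hydrogen and a cyano group. That gives me a chain of three atoms, C3, N4, C8, with two carbon ends.

The other partner is `C[C:1]#[C:5]C=O`. C1 and C5 share a triple bond. C1 bears a methyl group. C5 bears the aldehyde group. Each alkyne carbon has its own substituent, and the two substituents differ.

Now the product, `C[N:4]1[CH2:3][C:5](C=O)=[C:1](C)[C@H:8]1C#N`. I trace the ring: N4, C3, C5, C1, C8, and back to N4. Five atoms. The cyano group still sits on C8, which is now a stereocentre. The methyl group is still on C1 and the aldehyde group is still on C5.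

I list the changes. C8-C1 forms. C3-C5 forms. C1-C5 is drawn triple in the alkyne and double in the ring. N4-C8 is drawn double in the first partner and single in the ring. Those are the bonds I will watch, and above all the two new ones.

My questions are these. Where on the path does the transition state lie? How high is it? Where do the two carbon-carbon contacts stand at chosen points on the way?

I need conventions for what comes next. For the bonding, bond orders are Wiberg bond orders in the IAO basis and charges are IAO charges. For the energies, unless something else is named, an energy here is an electronic energy at B3LYP-D3(BJ)/def2-SVP in the gas phase, and a barrier is counted from the complex of the two partners.

I begin near the reactant end of the path and look at the two gaps between the partners, the one at the cyano-bearing carbon and the one at the methylene carbon. 25% into the stretch of the path in which the bonds change, the electronic energy at B3LYP-D3(BJ)/def2-SVP in the gas phase stands at 8.4 kcal/mol above the complex of the two partners; C8-C1 is 2.32 Å long (bond order 0.25), C3-C5 is 2.55 Å long (0.15).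

Next I ask for the top itself. In the calculation, the transition state lies at 30% of the stretch of the path in which the bonds change. As a verdict on its character, judged by how far the bond changes have come, the transition state is early.

Then the height. The saddle point stands for a barrier in electronic energy above the complex of the two partners at B3LYP-D3(BJ)/def2-SVP in the gas phase that comes to 8.5 kcal/mol. A second treatment on the same geometries yields a barrier in electronic energy above the complex of the two partners at ωB97M-V/def2-TZVP//B3LYP-D3(BJ)/def2-SVP in the gas phase that comes to 7.9 kcal/mol.

Now the manner of the change. Is there a pause, a resting place between one bond closure and the other? According to the computed bond orders, along the path the bonds change in one stage.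

I also want a marker for each new bond by itself. For the bond at the cyano-bearing carbon, C8-C1 is half changed at 42% of the stretch of the path in which the bonds change. For the bond at the methylene carbon, C3-C5 is half changed at 55% of that stretch.

I move on past the top, toward the product end. What I look at there is again the pair of carbon-carbon contacts that close the ring, and where the energy now stands relative to the complex. 74% into the stretch of the path in which the bonds change, the electronic energy at B3LYP-D3(BJ)/def2-SVP in the gas phase stands at 23.7 kcal/mol below the complex of the two partners; C8-C1 is 1.61 Å long (bond order 0.89), C3-C5 is 1.86 Å long (0.76).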